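`[Rh+2:6]<-1<-2<-3<-4(<-[c]5(C)[c-]4(C)[c]3([c]2([c]15C)C)C)(<-[n:7]1c(nc2ncccc2c1[NH:2]c1cc(O)ccc1)-c1[cH:5]c(OC)ccc1)[O:4]C(C(C)(C)C)=[O:1]`

Next to Rh6 we find N7 of the fused heterocycle, and the aryl ring on the carbon beside N7 carries C5-H5, with a methoxy group on the ring carbon next to C5. Here is the step on our board: `[Rh+2:6]<-1<-2<-3<-4(<-[c]5(C)[c-]4(C)[c]3([c]2([c]15C)C)C)(<-[n:7]1c(nc2ncccc2c1[NH:2]c1cc(O)ccc1)-c1[cH:5]c(OC)ccc1)[O:4]C(C(C)(C)C)=[O:1]>>[Rh+2:6]<-1<-2<-3<-45(<-[c]6([c-]4([c]1([c]3([c]26C)C)C)C)C)(<-[O:4]=C(C(C)(C)C)[OH:1])<-[n:7]1c(nc2c(c1[NH:2]c1cc(ccc1)O)cccn2)-c1[c:5]5c(ccc1)OC`. At the start Rh6 holds pentamethylcyclopentadienyl and pivalate. Both energies and geometries were produced by a neural network potential named OrbMol v2. An arrow in the drawing marks a ligand atom that lends electrons to the metal, and neighbouring carbons with arrows are held side-on as one unit. As drawn, Rh6-C5 and H5-O1 form, and C5-H5 breaks. Though it is not drawn, at the start C5 is in contact with Rh6. What happens here is a carbon-hydrogen cleavage at rhodium in which a bound carboxylate takes the hydrogen.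

The forecaster worked from the structures, the kind of step and a remark on the starting form, with no number in view. The forecaster took the metal for a cationic half-sandwich rhodium centre, its electron-rich ring a good host for the side-on arene, with N7 holding the aryl ring for closure to a five-membered metallacycle. The basic carboxylate, held through O4, was pictured swinging O1 toward H5 in a concerted, six-membered proton transfer. The contact between C5 and Rh6 at the start had, in this thinking, already paid much of the approach, leaving a modest barrier, while the methoxy group added some strain by crowding C5 but acidified H5 through its inductive pull. The forecaster judged the step slightly downhill, as the gain of a strong metal-aryl bond and the loss of the carbon-hydrogen and metal-carboxylate bonds nearly cancelled. At the transition state the metal-carbon bond was pictured almost formed and the carbon-hydrogen bond clearly stretched, in a fairly central proton transfer.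

Now we turn to the calculation. How far does C5 travel toward Rh6? Rh6-C5 goes from 2.45 Å in the first minimum to 2.17 Å in the transition state and to 2.04 Å in the second minimum. The guess of 2.19 Å for Rh6-C5 at the transition state turned out 0.02 Å too long. What happens around H5? In the first minimum C5-H5 is 1.10 Å, at the saddle point 1.34 Å, and at the saddle point H5-O1 is 1.30 Å, in the second minimum 0.99 Å. The guess for C5-H5 in the transition structure, 1.35 Å, ended up 0.01 Å too long. At the saddle point the angle C5-H5-O1 comes to 170°, and at the saddle point the angle O4-Rh6-C5 comes to 99°. In the first minimum Rh6-N7 is 2.12 Å, at the saddle point 2.11 Å, in the second minimum 2.10 Å, and Rh6-O4 moves from 2.08 Å through 2.12 Å at the saddle point to 2.18 Å. H2···O4 goes from 2.0 Å in the first minimum to 2.1 Å at the saddle and to 2.2 Å in the second minimum.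

OrbMol v2 imitates ωB97M-V/def2-TZVPD; a small network trained at that level on similar steps corrected its electronic energies. Zero-point energy is missing from the electronic energies, and a hydrogen moves in this step. Barriers start from the starting minimum, in gas-phase electronic energy. The board now carries a climb of 6.1 kcal/mol to the saddle point. The barrier comes from a single initial conformer. For the barrier the forecast was 11.0 kcal/mol, 4.9 kcal/mol too high. The step ends 6.0 kcal/mol below its start. The guess of -2.0 kcal/mol for end minus start was 4.0 kcal/mol too high. We also note 12.1 kcal/mol for the reverse step. The whole is a cation with one charge, treated without a counterion. The start is the form with one arm of the carboxylate free, and the cost of getting there from the chelate is not counted.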